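Bonds to settle in `CC(C)[C:5]#[CH:8].C[S:2][OH:1]>>CC(C)[C:5](=[CH2:8])[S@@:2](C)=[O:1]`: C8-H1 and C5-S2 form, O1-H1 breaks. The step drawn here, read from left to right, is a syn addition of a sulfenic acid to an alkyne over five centres, giving the vinyl sulfoxide. The alkyne `CC(C)[C:5]#[CH:8]` is a terminal one: C8 carries a single hydrogen, and C5 carries the isopropyl group. The sulfenic acid `C[S:2][OH:1]` has a methyl group on S2, S2 joined to O1, and H1 on O1. H1 is bonded to O1 on the left of the arrow and to C8 on the right. S2 gains C5 as a new partner. The two new bonds sit one at each carbon of the triple bond, and C8-C5, drawn triple in the alkyne, is drawn double in the product `CC(C)[C:5](=[CH2:8])[S@@:2](C)=[O:1]`. What is new there: C8 is a methylene end bearing the former H1 and its original hydrogen, C5 bears S2, and S2 is a stereocentre as drawn, with O1 on it as a double-bonded oxygen. Measured from the separated molecules, the two barriers share one level, B3LYP-D3(BJ)/def2-SVP, which also gave geometries and harmonic frequencies; each gas counts as ideal, 1 atm, 298.15 K; in this class two molecules meet at the saddle point. To reach a free energy of activation the electronic barrier is corrected for zero-point energy, for thermal enthalpy and, through minus the temperature times its change, for entropy. +10.8 kcal/mol: that is the correction of this step, whose barrier is 6.5 kcal/mol in electronic energy and 17.3 kcal/mol in free energy. +13.0 kcal/mol is the entropy term by itself: where two molecules moved and turned freely, one unit does so at the saddle point, and the rest has become vibration. With 338 of the class's steps counted the median correction is +10.7 kcal/mol; four in five range from +9.4 kcal/mol to +12.2 kcal/mol; the step told here lies inside that range. The rule to carry over: electronic barrier plus 10.7 kcal/mol gives the barrier in free energy, within 1.5 kcal/mol for at least four in five counted steps. The rule's answer for this step is 17.2 kcal/mol, the calculated barrier 17.3 kcal/mol; they part by 0.1 kcal/mol: inside the margin.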